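Which groups sit on or next to the reacting atoms in `c1ccc(-c2cc[n:1][c:8]([N:4]=[N+:9]=[N-:6])c2)cc1>>c1ccc(-c2cc[n:1]3[n:6][n:9][n:4][c:8]3c2)cc1`? C8 is a carbon of a pyridine ring and bears the azido chain, with N4 bonded to C8, N9 in the middle and N6 at the free end. Beside C8 in the ring stands N1, the ring nitrogen, which bears no substituent. A phenyl group sits on the ring carbon across the ring from N1, separated from C8 by one ring carbon.

As drawn, from left to right, this step is an azide-tetrazole ring closure.

What is each molecule? The left side, `[N-:6]=[N+:9]=[N:4][c:8]1cc(-c2ccccc2)cc[n:1]1`, holds two separate six-membered rings, the pyridine and the phenyl group, joined by one carbon-carbon bond, and the azido chain is open. In that chain N9 carries a formal positive charge and N6 a formal negative charge. The right side, `c1ccc(-c2cc[n:1]3[n:6][n:9][n:4][c:8]3c2)cc1`, is a fused ring system: the six-membered ring of the pyridine shares N1 and C8 with a five-membered tetrazole ring made of N1, N6, N9, N4 and C8, four nitrogens and one carbon. No atom of this molecule carries a formal charge.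

Which bonds are new, and which are gone? One bond forms, N1-N6, between the ring nitrogen and the end of the chain, and it closes the five-membered ring. No bond is gone as drawn.

What changes at the atoms around that new bond? N1 has two bonded neighbours on the left and three on the right. N6 is bonded to N9 alone on the left, and to N9 and N1 on the right. C8-N4, a single bond on the left, gains double-bond character in the new ring.

One set of geometries, optimised at B3LYP-D3(BJ)/def2-SVP, serves both levels; a reaction energy is the difference between the reactant and the product, each at its lowest located minimum; electronic energies in the gas phase are used throughout.

At M06-2X/def2-TZVP this step's reaction energy is -2.1 kcal/mol; at ωB97M-V/def2-TZVP it is -4.3 kcal/mol; the shift is -2.2 kcal/mol.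

For this class (401 counted steps), the same change of level shifts the reaction energy by -2.4 kcal/mol in the median, by -2.9 kcal/mol to -2.2 kcal/mol in eight of ten; this step is among those counted and lies at the upper end of that span.

Given a further step of the class, its reaction energy at M06-2X/def2-TZVP less 2.4 kcal/mol stands for the one at ωB97M-V/def2-TZVP; 0.5 kcal/mol is the margin, that span's farthest reach from its median; the margin tells how well the one level can stand in for the other in this class, not how accurate either is.

Applied to this step, the rule turns -2.1 kcal/mol into -4.5 kcal/mol (less 2.4 kcal/mol), against -4.3 kcal/mol at ωB97M-V/def2-TZVP; the two values lie 0.2 kcal/mol apart, inside the margin.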